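`O=[C:7]=[CH:2]Br.C[Si](C)(C)CC[CH:5]=[O:3]`

Which bonds change when this bromine-bearing ketene meets this aldehyde, and what does each reacting atom bear in the product? A bromine atom and a hydrogen sit on C2 of the ketene `O=[C:7]=[CH:2]Br`, right next to the central carbon C7. A hydrogen and a chain sit on the aldehyde carbon C5 of `C[Si](C)(C)CC[CH:5]=[O:3]`, and that chain runs through two methylene groups to a silicon atom with three methyl groups. The reaction as drawn is `O=[C:7]=[CH:2]Br.C[Si](C)(C)CC[CH:5]=[O:3]>>C[Si](C)(C)CC[C@H:5]1[C@@H:2](Br)[C:7](=O)[O:3]1`. As drawn, from left to right, this step is a [2+2] cycloaddition of a ketene with a carbonyl compound to a beta-lactone.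

In the ketene, C7 has two neighbours, C2 and the ketene oxygen, and a double bond joins it to each; it carries no hydrogen. C2 has its double bond to C7 and single bonds to bromine and hydrogen. In the aldehyde, a double bond joins C5 to O3, and O3 carries no other atom. Neither starting molecule contains a ring.

Two bonds form, and each joins the two molecules. C2-C5 forms between the bromine-bearing carbon of the ketene and the aldehyde carbon. C7-O3 forms between the central carbon of the ketene and the aldehyde oxygen. C2-C7 drops to a single bond, and C5-O3 drops to a single bond. No bond breaks as drawn.

The product `C[Si](C)(C)CC[C@@H:5]1[O:3][C:7](=O)[C@@H:2]1Br` contains a new four-membered ring of three carbons and one oxygen. In it, C2 bears bromine and hydrogen, C5 bears hydrogen and the silicon-bearing chain, C7 bears the former ketene oxygen as a carbonyl oxygen, and O3 links C7 to C5. C2 and C5 are both drawn as stereocentres.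

In this class two molecules meet at the saddle point; level, geometries and harmonic frequencies: B3LYP-D3(BJ)/def2-SVP; ideal gases, 298.15 K, 1 atm each; barriers count from the separated molecules. The Gibbs free energy of activation is the electronic barrier plus the changes in zero-point energy and thermal enthalpy, plus the entropy term, which is minus the temperature times the change in entropy. In electronic energy 13.3 kcal/mol, in free energy 27.1 kcal/mol: this reaction's correction comes to +13.8 kcal/mol. By itself the entropy term is +13.1 kcal/mol: two molecules that moved freely are one unit at the saddle point, and that motion is now vibration. 380 reactions of the class are counted: their median correction is +14.2 kcal/mol, and four of five run from +13.6 kcal/mol to +15.1 kcal/mol; here it lies inside that range. Adding 14.2 kcal/mol to the electronic barrier of each of these reactions gave the one in free energy to within 0.9 kcal/mol in at least four cases in five: the margin to keep. 13.3 kcal/mol plus 14.2 kcal/mol makes 27.5 kcal/mol; computed: 27.1 kcal/mol; the gap, 0.4 kcal/mol, lies inside the margin.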